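What does each side of this step hold, and which bonds differ between them?

Start with the groups on the reacting atoms, as they stand in the drawing: `F[C:7]F.C[C:6](C1CCC1)=[CH2:1]>>C[C@@:6]1(C2CCC2)[C:7](F)(F)[CH2:1]1`.

The step drawn here, read from left to right, is an addition of a singlet carbene to an alkene (cyclopropanation).

The left side holds two molecules. One is difluorocarbene, `F[C:7]F`, a lone carbon, C7, bonded to two fluorine atoms and to nothing else. The other is the alkene `[CH2:1]=[C:6](C)C1CCC1`, whose double bond runs between C6 and C1. C6 is the substituted end: it bears a methyl group and a cyclobutyl group. C1 is the bare end, a methylene carbon carrying two hydrogens.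

The right side holds one molecule, `C[C@:6]1(C2CCC2)[CH2:1][C:7]1(F)F`, a cyclopropane. Its ring atoms are C1, C6 and C7. Two bonds are new there: C7-C1 forms and C7-C6 forms, each joining the carbene carbon to one end of the former double bond. C1-C6 drops to a single bond. C6 now has four different substituents and is drawn as a stereocentre with a defined configuration.

The comparison is of electronic energies in the gas phase; reaction energies are differences between the separate, relaxed molecules of the two sides; the geometries come from B3LYP-D3(BJ)/def2-SVP and stay the same at both levels.

This step's reaction energy reads -53.4 kcal/mol at M06-2X/def2-TZVP and -50.0 kcal/mol at ωB97M-V/def2-TZVP: a shift of +3.4 kcal/mol.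

In this class, with 134 steps counted, the median shift is +2.9 kcal/mol and eight of ten fall between +2.3 kcal/mol and +3.4 kcal/mol; among those counted, this step lies at the upper end of that span.

Given a further step of the class, the class's rule gives that step's reaction energy at ωB97M-V/def2-TZVP as the one at M06-2X/def2-TZVP plus 2.9 kcal/mol; 0.6 kcal/mol is the margin (how far that span reaches from its median); the margin tells how well the one level can stand in for the other in this class, not how accurate either is.

On this step: -53.4 kcal/mol plus 2.9 kcal/mol gives -50.5 kcal/mol, against -50.0 kcal/mol at ωB97M-V/def2-TZVP, 0.5 kcal/mol away, inside the margin.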